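Let us start from what is drawn. In `C[C:4](C)=[N:6][NH:3][C:9](=O)O` the carbon C4 carries two methyl groups and a double bond to N6. N6 is joined to N3, and N3 bears one hydrogen and the carboxylic acid carbon C9. In `C[C:4](C)=[N+:6]([C:9](=O)O)[NH-:3]` the same acid group sits on N6, which now has a formal positive charge, and N3 keeps its hydrogen with a formal negative charge. So the acid group moves from one nitrogen to its neighbour: N3-C9 breaks and C9-N6 forms. N3 and N6 stay bonded throughout, so at the saddle point the reacting atoms N3, N6 and C9 form a ring of three atoms.

Every geometry we use, the saddle point and the minima on both sides of it, belongs to B3LYP-D3(BJ)/def2-SVP. We need a convention before any energy goes on the board: barriers are counted from the minimum at the reactant end of the path; unless something else is named they are given in electronic energy, in the gas phase, at B3LYP-D3(BJ)/def2-SVP.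

How high is the climb for this shift of the acid group, and how does the number move when we change the functional and the basis set on these structures? For the geometry's own level the calculation gives a barrier of 62.6 kcal/mol in electronic energy above the minimum at the reactant end of the path at B3LYP-D3(BJ)/def2-SVP in the gas phase. Taking away the dispersion term, we get a barrier of 62.0 kcal/mol in electronic energy above the minimum at the reactant end of the path at B3LYP/def2-SVP//B3LYP-D3(BJ)/def2-SVP in the gas phase. Then we go to the next functional, where the calculation gives a barrier of 61.8 kcal/mol in electronic energy above the minimum at the reactant end of the path at M06-2X/def2-TZVP//B3LYP-D3(BJ)/def2-SVP in the gas phase. The third of the single points yields a barrier of 62.1 kcal/mol in electronic energy above the minimum at the reactant end of the path at ωB97M-V/def2-TZVP//B3LYP-D3(BJ)/def2-SVP in the gas phase.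

What about the product, with its two formal charges on adjacent nitrogens? For the geometry's own level the calculation gives a reaction energy of 40.3 kcal/mol in electronic energy between the minima at the two ends of the path at B3LYP-D3(BJ)/def2-SVP in the gas phase. On the same structures we also find a reaction energy of 40.7 kcal/mol in electronic energy between the minima at the two ends of the path at B3LYP/def2-SVP//B3LYP-D3(BJ)/def2-SVP in the gas phase. Next on the board comes a reaction energy of 42.7 kcal/mol in electronic energy between the minima at the two ends of the path at M06-2X/def2-TZVP//B3LYP-D3(BJ)/def2-SVP in the gas phase. The fourth entry is a reaction energy of 43.3 kcal/mol in electronic energy between the minima at the two ends of the path at ωB97M-V/def2-TZVP//B3LYP-D3(BJ)/def2-SVP in the gas phase.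

Now the shifts of the barrier, in the same order of levels. As the calculation has it, at B3LYP-D3(BJ)/def2-SVP, in electronic energy, the D3(BJ) dispersion term moves the barrier, counted from the minimum at the reactant end of the path, by 0.6 kcal/mol, which counts as about the same. Next, going from B3LYP-D3(BJ)/def2-SVP to M06-2X/def2-TZVP//B3LYP-D3(BJ)/def2-SVP, in electronic energy in the gas phase, moves the barrier, counted from the minimum at the reactant end of the path, by 0.8 kcal/mol, which counts as about the same. And then, going from B3LYP-D3(BJ)/def2-SVP to ωB97M-V/def2-TZVP//B3LYP-D3(BJ)/def2-SVP, in electronic energy in the gas phase, moves the barrier, counted from the minimum at the reactant end of the path, by 0.5 kcal/mol, which counts as about the same.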